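On seeing `c1cc(c[c:6]([Cl:5])n1)N1CCN(CC1)C(=O)C1CN(S(=O)(=O)c2c3c(cncc3)ccc2)C1.c1cn[n-:8]c1>>[n:8]1(-[c:6]2cc(N3CCN(C(=O)C4CN(C4)S(=O)(c4cccc5c4ccnc5)=O)CC3)ccn2)nccc1.[Cl-:5]`, the forecaster thought at once of the ring nitrogen beside C6, which should take up much of the negative charge during addition. The change drawn is an attack by an anion at an aromatic carbon that bears a halogen. Two things have to be known about this step: how high the barrier is, and what C6-N8, which forms, and C6-Cl5, which breaks, look like at the transition state.

What might count against that activation? The forecaster argued that the piperazine nitrogen para to the ring nitrogen would donate electron density strongly into the ring. It reasoned that this donation should make the pyridine less electrophilic and leave the ring only modestly activated. The forecaster judged the pyrazolide to be a delocalised and fairly weak nucleophile.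

What would set the height of the barrier? The forecaster pictured the anion resting against polarised hydrogens near the sulfonyl or amide part of the substrate. It reasoned that the anion would have to give up that stabilisation to reach C6. The donor substituent was thought to cost further energy at the saddle point. From these costs the forecaster inferred a figure for the barrier.

What about the two bonds? The forecaster expected C6-N8 to be well formed at the saddle point but clearly longer than in the product. It expected C6-Cl5 to be stretched beyond its normal length but unbroken, since the chlorine should leave late relative to the attack of nitrogen.

Now each of these has to be checked. The neural network potential OrbMol v2 supplied both energies and geometries. The scale is gas-phase free energy (298 K and 1 atm, low modes after Grimme), from the two partners' complex.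

How do the two sides of the step compare? The step comes with a reaction energy of -34.0 kcal/mol from one end of the path to the other, where the products stay together as one complex. And what stands between them? The calculation shows a 21.7 kcal/mol barrier. The blind forecast of 22.0 kcal/mol for the barrier lay 0.3 kcal/mol too high. One arrangement and conformer of the partners was followed, and a lower one is not ruled out.

Next comes the geometry of the saddle point, and with it a word on the measures used. The charges and the Wiberg bond orders were taken from GFN2-xTB.

How far apart are the two atoms of the new bond? The calculation sets a C6-N8 distance of 1.42 Å at the path's end beside C6-N8 measuring 1.89 Å at the transition state. The guess of 1.80 Å for C6-N8 ended up 0.09 Å too short.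

How much bonding do the two changing contacts carry in that picture? The saddle point has a C6-N8 bond order of 0.45 and a C6-Cl5 bond order of 0.89.

Has charge moved between the partners? The pyrazolide has given up electron density at the transition state, and the substrate has taken up electron density at the transition state.

That leaves the bond to chlorine, and its length is the last thing to ask about. The calculation places a C6-Cl5 distance of 1.75 Å at the start of the path beside C6-Cl5 at 1.80 Å in the transition state. The guess of 2.10 Å for C6-Cl5 was 0.30 Å too long. The potential stands in for ωB97M-V in def2-TZVPD. To agree with DFT on steps of this kind, the energy of the saddle point was lowered by three tenths of a kcal/mol.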